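The bonds to be made and broken are named by the atom labels of the reaction as drawn: `[Cl:4][C:8][Cl:5].CC(C)(CC#N)[C:1]#[CH:9]>>CC(C)(CC#N)[C:1]1=[CH:9][C@@:8]1([Cl:4])[Cl:5]`. The step drawn here, read from left to right, is an addition of a singlet carbene to an alkyne (a cyclopropene forms). Two bonds are new on the product side, C8-C9 and C8-C1, and C8 is the atom common to both. No bond is gone as drawn: C9-C1 joins the same two carbons on both sides, drawn triple among the reactants and double in the product. The reactant side holds two separate molecules. One of them, `[Cl:4][C:8][Cl:5]`, is dichlorocarbene, whose carbon C8 bears the chlorine atoms Cl4 and Cl5 and no hydrogen. The other, `[CH:9]#[C:1]C(C)(C)CC#N`, is a terminal alkyne. At its open end C9 bears one hydrogen. C1, the internal alkyne carbon, bears a quaternary carbon with two methyl groups and a cyanomethyl branch, so two carbons lie between C1 and the cyano group. The product side holds one molecule, `CC(C)(CC#N)[C:1]1=[CH:9][C:8]1([Cl:4])[Cl:5]`, a cyclopropene with a ring of three carbons. C8 has two bonds in the carbene and four in the product. Every atom of the two reactants reappears in the product, and no by-product is drawn. All three species are drawn without formal charge. Both reaction energies are taken between the separate, relaxed molecules of the two sides, the reactant side's energy being taken off the product side's; in this class two molecules become one; geometries, harmonic frequencies and energies are all computed at B3LYP-D3(BJ)/def2-SVP in the gas phase. The electronic reaction energy of this step, -73.7 kcal/mol, becomes -70.2 kcal/mol with zero-point energy: the correction amounts to +3.5 kcal/mol. Zero-point energy is what vibrations hold even at absolute zero; one molecule made from two has more vibrations than the two had together. Class aside, over 22,029 computed steps in which two molecules become one, none larger than 28 non-hydrogen atoms, the middle one of the corrections is +4.5 kcal/mol; four in five stay between +3.4 kcal/mol and +5.6 kcal/mol; for a similar step of a class not counted here: add 4.5 kcal/mol to its electronic reaction energy; margin 1.1 kcal/mol. That margin comes from the classes counted, most of them cycloadditions, and holds less often outside them. Narrowed to this class (239 counted steps) the median correction is +3.7 kcal/mol and four in five fall between +3.4 kcal/mol and +3.9 kcal/mol; this step lies inside that range. The reaction energy with zero-point energy of a further step of this class is estimated by its electronic reaction energy plus 3.7 kcal/mol, the margin being 0.3 kcal/mol, as far as that range reaches from the median; neither margin says how accurate a reaction energy is at this level: each measures the spread of the correction. Here the rule by the count of molecules yields -69.2 kcal/mol and the calculation -70.2 kcal/mol: a gap of 1.0 kcal/mol, inside that rule's margin of 1.1 kcal/mol. The class's rule yields -73.7 kcal/mol plus 3.7 kcal/mol, that is -70.0 kcal/mol, and leaves 0.2 kcal/mol to the computed -70.2 kcal/mol: inside the class's margin of 0.3 kcal/mol; of the two the class's rule lands nearer. B3LYP-D3(BJ)/def2-SVP puts this step's electronic reaction energy too low: on the same geometries ωB97M-V/def2-TZVP gives -67.7 kcal/mol.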